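Question: in the step `CC(=O)[N-:4]/[N+:6](C)=[N:8]/C.CO/[CH:2]=[CH:1]/C>>CO[C@@H:2]1[N:8](C)[N:6](C)[N:4](C(C)=O)[C@H:1]1C`, which bonds are new on the product side, which are gone, and where does this step stand among the steps of its class?

An acetyl group sits on N4, an end nitrogen with a formal negative charge, and a methyl group sits on each of N6 and N8. N6, the middle nitrogen, has a formal positive charge and is joined to N8 by a double bond. C2 bears a methoxy group and one hydrogen, C1 bears a methyl group and one hydrogen, and the methoxy and methyl groups stand trans across the C2-C1 double bond. The step drawn here, read from left to right, is a 1,3-dipolar cycloaddition of an azimine to an alkene.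

The azimine `C/[N:8]=[N+:6](\C)[N-:4]C(C)=O` is an open chain of three nitrogens, N4, N6 and N8, and the alkene `C/[CH:1]=[CH:2]/OC` is a neutral open chain. The product `CO[C@H:2]1[C@H:1](C)[N:4](C(C)=O)[N:6](C)[N:8]1C` is one neutral molecule with a saturated ring of five atoms: N4, N6, N8, C2 and C1. Two new bonds stand on the product side, N8-C2 and N4-C1. No link of the reactant side is gone: N8-N6 drops to a single bond, and so does C2-C1. C2 and C1 are drawn as stereocentres in the product.

All energies are electronic energies in the gas phase; only the level of the energy changes: the geometries are those of B3LYP-D3(BJ)/def2-SVP; by reaction energy is meant the difference between the separate, relaxed molecules of the two sides. At B3LYP/def2-SVP this step's reaction energy is -34.8 kcal/mol; at B3LYP-D3(BJ)/def2-SVP it is -44.8 kcal/mol, a shift of -10.0 kcal/mol. In this class, with 232 steps counted, the shift has its median at -9.4 kcal/mol; -10.9 kcal/mol to -7.8 kcal/mol holds eight of ten; this step is among those counted and lies inside that span. As to a further step of the class, the estimate of the reaction energy at B3LYP-D3(BJ)/def2-SVP is the value at B3LYP/def2-SVP less 9.4 kcal/mol, usually to within 1.6 kcal/mol (how far the span above reaches from its median); such a margin covers the move from one level to the other and says nothing of the error left at the second. Worked on this step, -34.8 kcal/mol less 9.4 kcal/mol makes -44.2 kcal/mol, against -44.8 kcal/mol at B3LYP-D3(BJ)/def2-SVP, 0.6 kcal/mol away, inside the margin.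

How often such an estimate holds was counted on some computed cases of the class; for further cases it may hold less often.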